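The bonds to be made and broken are those of the reaction `Brc1ccc([C:5]2=[CH:9][CH:8]=[CH:7][C@@H:1]2[SiH3:6])cc1>>Brc1ccc([C@:5]2([SiH3:6])[CH:1]=[CH:7][CH:8]=[CH:9]2)cc1`: Si6-C5 forms and Si6-C1 breaks. The step drawn here, read from left to right, is a [1,5]-sigmatropic shift of a silyl group around a cyclopentadiene ring. The reactant is a ring of five carbon atoms with two double bonds and one saturated carbon. That saturated carbon is C1, which bears the silyl group through Si6 and one hydrogen, and which is bonded within the ring to C7 and to C5. C5 is its ring neighbour, an unsaturated carbon that carries a para-bromophenyl group and is joined by a double bond to C9. The other ring double bond joins C8 and C7. C7, C8 and C9 each bear one hydrogen, and Si6 bears three. The ring carries no substituents beyond the silyl group and the aryl group, and the bromine stands on the aryl ring, opposite the aryl carbon bonded to C5.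

In the product, the saturated ring carbon is C5. It now bears both the silyl group and the para-bromophenyl group, and its four single bonds run to Si6, to the aryl carbon, to C1 and to C9. C1 keeps its hydrogen and becomes an unsaturated carbon. The silyl group has passed from C1 to the adjacent carbon that holds the aryl group, so the group arrives at the substituted ring position and leaves a position that bears hydrogen.

The ring double bonds change their places in the same step. C1-C7 rises to a double bond, and C9-C8 rises to a double bond. C5-C9 drops to a single bond, and C8-C7 drops to a single bond. Read from the two drawn ends, the step thus moves one silyl group between neighbouring carbons and relocates both double bonds of the ring. The drawn structures give the connections at these two ends, and the calculated path gives what lies between them. How far a bond has come means the share that it has made of its change in Wiberg bond order between the path's two ends; energies are electronic, at B3LYP-D3(BJ)/def2-SVP, in the gas phase, counted from the minimum at the reactant end of the path. This step's barrier is 17.2 kcal/mol and its reaction energy +7.7 kcal/mol. The saddle point has Si6-C5 at 2.16 Å (bond order 0.41) and Si6-C1 at 2.18 Å (bond order 0.41). At the saddle point the two forming and breaking bonds have come 54% of their way on the mean; its class, 152 steps computed alike, has a median of 51%, with eight of ten from 49% to 54%: this step lies at the upper edge of that span, within a point of its end. Up to a reaction energy of +1.4 kcal/mol, their median, these steps make up the half with the lower reaction energies, with saddle points at a median of 50%; the other half at 52%: in this class the bonds have come less far at the saddle points of the steps with the lower reaction energies; this step is of the half with the higher reaction energies. Its class beside two others computed alike, in the order of their median reaction energies; each gives that median and the median of how far the bonds have come at the saddle points: 145 steps of the kind a 1,3-dipolar cycloaddition of an azide to an alkyne: -66.6 kcal/mol, 22%; 415 steps of the kind a 1,3-dipolar cycloaddition of a nitrone to an alkene: -20.9 kcal/mol, 39%; this step's own class, 152 steps: +1.4 kcal/mol, 51%. Eight of ten or more of the steps of this step's class keep within 3 points of its median; allow for as much on a next step of the class; less far the lower that next step's reaction energy.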